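What ends up bonded to what when these two molecules react, and what sits on the new ring?

Start with the groups on and next to the reacting atoms, as the drawing gives them: `CC(=O)O/[CH:1]=[CH:3]/[CH:9]=[CH2:4].C=C[CH:6]=[O:8]>>C=C[C@@H:6]1[C@@H:1](OC(C)=O)[CH:3]=[CH:9][CH2:4][O:8]1`. As drawn, from left to right, this step is a hetero-Diels-Alder reaction of a diene with a heterodienophile.

The left-hand molecule is a chain of four carbons, C1, C3, C9 and C4, with one double bond between C1 and C3 and another between C9 and C4. C1 carries an acetoxy group, attached through its oxygen, and one hydrogen. C3 and C9 each carry one hydrogen, and C4 is a methylene end. The partner is an aldehyde: C6 bears a vinyl group and one hydrogen, and it is double-bonded to O8.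

The product side holds a single molecule, a six-membered ring of one oxygen and five carbons, running O8, C6, C1, C3, C9, C4. Two bonds form. The new bond C1-C6 joins the acetoxy end of the chain to the aldehyde carbon, and the new bond C4-O8 joins the methylene end to the oxygen. C1-C3 drops to a single bond. C9-C4 drops to a single bond. C6-O8 drops to a single bond. C3-C9 rises to a double bond. C6 and C1 are neighbouring stereocentres in the product, each with the configuration the drawing gives.

A reaction energy is the difference between the separate, relaxed molecules of the two sides; both levels are run on one set of geometries, from B3LYP-D3(BJ)/def2-SVP; all energies are electronic energies in the gas phase. This step's reaction energy reads -13.7 kcal/mol at B3LYP/def2-SVP and -20.8 kcal/mol at B3LYP-D3(BJ)/def2-SVP; that is a shift of -7.1 kcal/mol. In this class, with 648 steps counted, the median shift is -6.7 kcal/mol and eight of ten fall between -8.3 kcal/mol and -5.1 kcal/mol; this step, one of those counted, lies inside that span. On a further step of the class, the class's rule gives its reaction energy at B3LYP-D3(BJ)/def2-SVP as the one at B3LYP/def2-SVP less 6.7 kcal/mol; the margin is 1.6 kcal/mol, as far as that span reaches from the median; what the margin covers is the shift's spread among the counted steps, not the error of either level. Applied to this step, the rule turns -13.7 kcal/mol into -20.4 kcal/mol (less 6.7 kcal/mol); the calculation at B3LYP-D3(BJ)/def2-SVP has -20.8 kcal/mol, 0.4 kcal/mol away, inside the margin.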